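Groups at the reacting atoms, straight off the drawing. In the triazine `[cH:3]1cn[c:5](-c2ccoc2)[n:8][n:7]1`, C5 carries a furan ring, bonded through the carbon beta to the furan oxygen, and its ring neighbours are N8 and an unlabelled nitrogen. C3 carries a hydrogen, and its ring neighbours are N7 and an unlabelled carbon. In the alkyne `[CH:6]#[C:4]C(C)C`, C4 carries an isopropyl group and C6 is the terminal carbon with its hydrogen. The reaction as drawn: `c1cc(-[c:5]2nc[cH:3][n:7][n:8]2)co1.CC(C)[C:4]#[CH:6]>>CC(C)[c:4]1[cH:3]cn[c:5](-c2ccoc2)[cH:6]1.[N:8]#[N:7]`.

As drawn, from left to right, this step is a Diels-Alder reaction of a triazine or pyridazine with an alkyne in which dinitrogen leaves in the same kinetic step. From the saddle point the path followed at this level leads down to the aromatic ring and dinitrogen and passes the bicyclic adduct's geometry without stopping at a minimum.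

The triazine ring has six atoms, three of them nitrogen. C3 and C5 stand opposite each other across it, with N7 and N8 between them on one side and the unlabelled carbon and nitrogen on the other. Two carbon-carbon bonds form: C3-C4 joins C3 to the alkyne carbon with the isopropyl group, and C5-C6 joins C5 to the terminal carbon. Two ring bonds break, C3-N7 and N8-C5, and N7 and N8 leave as dinitrogen `N#N`. New in the product `CC(C)[c:4]1[cH:3]cn[c:5](-c2ccoc2)[cH:6]1` is a six-membered pyridine ring with the unlabelled nitrogen as its one ring nitrogen. C4 and C6, triple-bonded in the alkyne, are ring neighbours there, and C6 stands between C4 and C5. C5 now bears the furan ring beside the ring nitrogen, C4 bears the isopropyl group, and C3 and C6 each bear a hydrogen.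

Both barriers are electronic energies in the gas phase, counted from the separated molecules, on geometries from B3LYP-D3(BJ)/def2-SVP. Between B3LYP/def2-SVP and B3LYP-D3(BJ)/def2-SVP this step's barrier moves by -9.9 kcal/mol: from 30.8 kcal/mol to 20.9 kcal/mol. In its class, 296 steps computed alike, the same change comes to -10.0 kcal/mol in the median and to between -11.9 kcal/mol and -8.5 kcal/mol in eight of ten: this step lies inside that span. The B3LYP-D3(BJ)/def2-SVP barrier of a next step computed alike is estimated from its B3LYP/def2-SVP barrier by adding the class's median, and 1.9 kcal/mol is the allowance: in the class itself that held for eight of ten or more of the steps. By themselves this step's two barriers differ by 9.9 kcal/mol; adding the median gives 20.8 kcal/mol and leaves 0.1 kcal/mol: within the allowance. This step belongs to the 296 steps counted.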